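The groups on the reacting atoms can be read straight off the drawing of the step: `[H]/N=C(\C)[NH:7][O:2][CH2:1]C>>[H]/N=C(\C)[N@H+:7]([O-:2])[CH2:1]C`. The steps classed with this one are steps that start from one molecule, taken from two public data sets and computed anew; they share one pattern of bonds with it: a carbon-nitrogen bond forms and a carbon-oxygen bond breaks. For the class it counts which bonds change and which of them share an atom, nothing else in the molecule; no member has more than 10 non-hydrogen atoms.

What does the reactant hold at its reacting atoms? Three atoms matter here: C1, O2 and N7. C1 is the methylene carbon of an ethyl group, with two hydrogens and a methyl group on it, and it is bonded to O2. O2 has two neighbours, C1 and N7, and it carries no hydrogen. N7 bears one hydrogen and the amidine carbon. That carbon holds a methyl group and a double bond to an imine nitrogen with a hydrogen of its own.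

Which bonds change? C1-O2 breaks and C1-N7 forms in the same step, and the two bonds share C1. One molecule is drawn on each side of the arrow.

What is new in the product? The new bond joins the ethyl group to N7. N7 now bears four different substituents and a formal positive charge, and the drawing gives it a defined configuration. O2 has N7 as its one neighbour and bears a formal negative charge. The molecule as a whole is neutral.

B3LYP-D3(BJ)/def2-SVP, gas phase, for energies, geometries and harmonic frequencies alike; in this class one molecule passes through the saddle point, and both barriers count from the minimum at the reactant end of the path. At absolute zero the vibrations still hold energy, the zero-point energy; its change up to the saddle point corrects the electronic barrier. -2.2 kcal/mol: that is the correction of this step, whose barrier is 75.2 kcal/mol in electronic energy and 73.0 kcal/mol with zero-point energy. -1.9 kcal/mol is the median correction over 111 of the class's steps, and -2.2 kcal/mol to -1.4 kcal/mol holds four in five of them; the step told here lies at the lower end of that range. Taking 1.9 kcal/mol off the electronic barrier of each of these steps gave the one with zero-point energy to within 0.5 kcal/mol in at least four cases in five: the margin to keep. Applied here the rule yields 73.3 kcal/mol, the calculation 73.0 kcal/mol; that leaves 0.3 kcal/mol, which is inside the margin.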